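Question: for the addition of `COC#N` to `N=C(O)O` giving `COC(O)(O)NC#N`, describe the step from its structures and state how its barrier depends on the level of theory.

Answer. In `C[O:5][C:8]#N` the oxygen O5 carries a methyl group and is bonded to C8, the carbon of a cyano group. In `O[C:2](O)=[NH:3]` the carbon C2 carries two hydroxyl groups and is doubly bonded to N3, which bears one hydrogen. In the product `C[O:5][C:2](O)(O)[NH:3][C:8]#N` the methoxy oxygen sits on C2 and the cyano carbon sits on N3. The methoxy group and the cyano group have thus been added across the carbon-nitrogen double bond. Read bond by bond: C8-N3 forms, O5-C2 forms, O5-C8 breaks, and C2-N3 drops to a single bond. At the saddle point the reacting atoms C2, N3, C8 and O5 form a ring of four atoms. The saddle point and the minima on both sides of it were optimised at B3LYP-D3(BJ)/def2-SVP in the gas phase; the other two levels are single points on those structures.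

Two things are open. By how much does the barrier move when the level is changed on these structures? And how high is it at each level?

On the convention for the energies, what follows is electronic energy at B3LYP-D3(BJ)/def2-SVP in the gas phase wherever nothing else is named, with each barrier counted from the separated molecules. Taking the shifts in turn, in electronic energy in the gas phase, the change from B3LYP-D3(BJ)/def2-SVP to B3LYP/def2-SVP//B3LYP-D3(BJ)/def2-SVP raises the barrier, counted from the separated molecules, by 4.8 kcal/mol. For the third level, in electronic energy in the gas phase, the change from B3LYP-D3(BJ)/def2-SVP to M06-2X/def2-TZVP//B3LYP-D3(BJ)/def2-SVP raises the barrier, counted from the separated molecules, by 9.5 kcal/mol. As for the heights themselves, keeping the structures of the saddle point and of the minima on both sides as B3LYP-D3(BJ)/def2-SVP gave them, the barrier in electronic energy above the separated molecules in the gas phase is 38.2 kcal/mol at B3LYP-D3(BJ)/def2-SVP, 43.0 kcal/mol at B3LYP/def2-SVP and 47.7 kcal/mol at M06-2X/def2-TZVP.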